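In the reactant `N#Cc1cccc([C:3]([CH:5]=[CH2:7])=[N+:4]=[N-:1])c1`, the carbon C3 bears three groups: a diazo unit through N4, a vinyl group through C5, and a benzene ring that carries a cyano group meta to C3. The product is `N#Cc1cccc([C:3]2=[CH:5][CH2:7][N:1]=[N:4]2)c1`. As drawn, from left to right, this step is a 1,5-electrocyclisation of a vinyldiazo compound to a 3H-pyrazole. In the diazo unit, N4 is the central nitrogen with a formal positive charge, and N1 is the terminal nitrogen with a formal negative charge and no substituent. As drawn, C3 is doubly bonded to N4 and singly bonded to C5. A double bond joins C5, which bears one hydrogen, to the methylene end C7, which bears two hydrogens. Neither C5 nor C7 carries a substituent beyond these hydrogens, and the aryl group is the one substituent at C3 outside the reacting chain. The atoms N1, N4, C3, C5 and C7 make up an open chain of five, so its two ends are N1 and C7. The one bond that forms is C7-N1, which joins the terminal nitrogen to the methylene end. C5-C3 rises to a double bond, and C7-C5 and C3-N4 each drop to a single bond. What is new in the product is a five-membered ring of C3, C5, C7, N1 and N4, in which the two nitrogens carry no formal charge and C3 still bears the aryl group. The cyano group and the benzene ring appear unchanged. Counted from the reactant at its lowest located minimum: electronic energies, gas phase, geometries from B3LYP-D3(BJ)/def2-SVP throughout. -0.3 kcal/mol: by so much this step's barrier moves from B3LYP/def2-SVP, 24.1 kcal/mol, to B3LYP-D3(BJ)/def2-SVP, 23.8 kcal/mol. Over 54 steps of the class, computed alike, that change has a median of -0.3 kcal/mol; its middle eight tenths run from -0.7 kcal/mol to -0.1 kcal/mol: this step lies inside that span. A small median move, -0.3 kcal/mol: on a next step of this class computed alike allow for 0.4 kcal/mol around the barrier at B3LYP/def2-SVP with the median added: so near the sum came to the barrier at B3LYP-D3(BJ)/def2-SVP in eight of ten or more of these steps. Held against this step: the sum, 23.8 kcal/mol, lies 0.0 kcal/mol from the barrier at B3LYP-D3(BJ)/def2-SVP, 23.8 kcal/mol: inside the allowance.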